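At the reactant end of the path, with every bond still as drawn, the step stands as `CCC/[C:4]([CH2:6]CC)=[O+:3]/[O-:1]>>CCC/[C:4](=[CH:6]/CC)[O:3][OH:1]`. As drawn, from left to right, this step is a 1,4-shift of a hydrogen from the syn alkyl group of a carbonyl oxide to its end oxygen. The reactant, `CCC[C:4]([CH2:6]CC)=[O+:3][O-:1]`, is a carbonyl oxide built on an unbranched chain of seven carbons. C4 is the middle carbon of that chain. It carries a propyl group on one side and, on the other, C6, the methylene carbon of a second propyl group. C6 bears H6, one other hydrogen and an ethyl group. C4 is drawn with a double bond to O3, and O3 is drawn with a single bond to O1. O3 holds the formal positive charge and O1 the formal negative charge, and the two charges therefore stand on adjacent oxygens. O1 is the end atom of the carbonyl oxide unit and bears no hydrogen. The atoms C6, C4, O3 and O1 make a chain of four, with H6 attached at its C6 end.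

The product, `CC/[CH:6]=[C:4](/CCC)[O:3][OH:1]`, is a hydroperoxide whose oxygen O3 sits on a carbon-carbon double bond, and it is an isomer of the reactant. As drawn, one bond forms and one breaks: H6-O1 forms and H6-C6 breaks. C6 goes from two hydrogens to one, and O1 goes from none to one. C6-C4 rises to a double bond, and C4-O3 drops to a single bond. The bond between the two oxygens is drawn single on both sides. The product carries no formal charges: O3 is neutral with two single bonds, and O1 is neutral with the former H6 on it. In the product, C4 bears the propyl group, O3 and the double bond to C6, while C6 bears the ethyl group and its remaining hydrogen. The propyl group on C4 and the ethyl group on C6 pass through the step unaltered, and the seven-carbon chain stays unbranched, with no carbon-carbon bond made or cut.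

A bond's progress is the share made of its change in Wiberg bond order from end to end of the path; the energies, electronic, in the gas phase, at B3LYP-D3(BJ)/def2-SVP, count from the minimum at the reactant end of the path. The step has a barrier of 18.4 kcal/mol and a reaction energy of -12.5 kcal/mol. At the saddle point H6-O1 measures 1.33 Å (bond order 0.40) and H6-C6 measures 1.37 Å (bond order 0.47). The 54 steps of its class, computed alike, have a median of 44% for how far the two forming and breaking bonds have come at the saddle point, and eight of ten lie between 42% and 48%; here it is 47% on the mean: this step lies at the upper edge of that span, within a point of its end. These steps split at their median reaction energy, -17.3 kcal/mol: the more downhill half has its saddle points at a median of 43%, the other half at 46%: 3 points apart, the more downhill half the less far along, but step by step the tie is weak (a correlation of +0.27 between reaction energy and progress; under +0.50): in this class the two halves do not part clearly; this step is of the less downhill half. Three classes computed alike, in the order of their median reaction energies, each with that median and with the median of how far the bonds have come at its saddle points: 54 steps of the kind a [2+2] cycloaddition of a ketene with an alkyne to a cyclobutenone: -40.7 kcal/mol, 36%; this step's own class, 54 steps: -17.3 kcal/mol, 44%; 78 steps of the kind a selenoxide syn elimination: -6.5 kcal/mol, 46%. On a next step of this step's class allow for 4 points to either side of the class's median: eight of ten or more of its steps lie within that.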